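`O/[N:3]=[CH:1]\O.C[CH:6]=O`

Let us start with what is on the board. N3 carries a hydroxyl group and is double-bonded to C1, and C1 carries a second hydroxyl group and one hydrogen. C6 is the carbonyl carbon of the other partner, and it bears a methyl group, the carbonyl oxygen and H6. The reaction as drawn is `O/[N:3]=[CH:1]\O.C[CH:6]=O>>C[C:6](=O)[N:3](O)[CH2:1]O`. Reading across the arrow, N3-C6 and C1-H6 form, C6-H6 breaks, and C1-N3 drops to a single bond. C1, N3, C6 and H6 are the reacting atoms, and at the transition state they form a ring of four atoms.

The forecaster reasoned that this four-centre shift of H6 would be costly because the pi bonds of both partners would break at once, a mistaken count, since only the C1-N3 pi bond is lost and the product keeps the carbonyl pi bond. It thought that the lone pair on N3 would make it a reasonable nucleophile toward C6. The carbonyl oxygen should absorb the negative charge of that attack. C6 should then become a willing donor of H6 as a hydride to C1. So N3-C6 should change before C1-H6. The forecaster expected a central transition state. The path should run in two stages through a single saddle, with nitrogen addition and then hydride transfer.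

Now we walk the path from the reactant end. Energies are given in electronic energy at B3LYP-D3(BJ)/def2-SVP in the gas phase, unless something else is named, and a barrier is counted from the complex of the two partners. By bond order is meant the Wiberg bond order in the IAO basis, by charge the IAO charge. Watching N3-C6 and the two bonds to H6, we note that at 26% of the stretch of the path in which the bonds change the electronic energy at B3LYP-D3(BJ)/def2-SVP in the gas phase is 43.8 kcal/mol above the complex of the two partners, with C1-H6 at 1.97 Å (bond order 0.03), N3-C6 at 1.82 Å (0.40), C6-H6 at 1.14 Å (0.84).

Where does the transition state lie? The transition state lies at 47% of the stretch of the path in which the bonds change. Of the two bonds that form, at the transition state, N3-C6 is further along than C1-H6. On its position, the blind forecast that the transition state would be central holds: judged by how far the bond changes have come, the transition state is central.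

How high is that saddle? The calculation finds a barrier in electronic energy above the complex of the two partners at B3LYP-D3(BJ)/def2-SVP in the gas phase that comes to 59.5 kcal/mol. Beside it stands a barrier in electronic energy above the complex of the two partners at ωB97M-V/def2-TZVP//B3LYP-D3(BJ)/def2-SVP in the gas phase that comes to 60.2 kcal/mol. As to the height of the climb, the blind forecast of 40.0 kcal/mol for the barrier in electronic energy above the complex of the two partners at B3LYP-D3(BJ)/def2-SVP in the gas phase came out 19.5 kcal/mol too low.

Do the bonds change together or one after the other? Along the path C6-H6 and C1-H6 change together. The blind forecast that the path would run in two stages does not hold: along the path the bonds change in one stage. Turning to the sequence, the forecast that N3-C6 would change before C1-H6 along the path has the numbers leaning in its favour: they put N3-C6 ahead, though not by enough on every measure for a firm call.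

We return to C1-H6, N3-C6 and C6-H6, where at 100% of the stretch of the path in which the bonds change the electronic energy at B3LYP-D3(BJ)/def2-SVP in the gas phase is 6.1 kcal/mol above the complex of the two partners, with C1-H6 at 1.12 Å (bond order 0.93), N3-C6 at 1.43 Å (1.01), C6-H6 at 2.21 Å (0.00). The point at 100% of that stretch is not the path's end: its energy stands 26.5 kcal/mol above the minimum at the product end of the path. The calculation gives a reaction energy of -20.4 kcal/mol in electronic energy between the minima at the two ends of the path at B3LYP-D3(BJ)/def2-SVP in the gas phase.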